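`CC/[N:2]=[C:5](C)/[CH:7]=[C:6](/C)[O:1][C:3](C)=O>>CC[N:2](/[C:5](C)=[CH:7]\[C:6](C)=[O:1])[C:3](C)=O`

`C[C:3](=O)[O:1]/[C:6](C)=[CH:7]\[C:5](C)=[N:2]\c1ccco1>>C[C:3](=O)[N:2](c1ccco1)/[C:5](C)=[CH:7]\[C:6](C)=[O:1]`

The two reactions drawn here belong to one class: read from left to right, each is a 1,5-shift of an acyl group from oxygen to nitrogen.

A single change separates the two structures: N2 bears an ethyl group in the ethyl member and a 2-furyl group in the 2-furyl member. The remaining atoms have the same connectivity in both. Each reactant holds an open chain of five heavy atoms, running O1, C6, C7, C5, N2. O1 is bonded to C6 and to C3, the carbonyl carbon of an acetyl group. C6 bears a methyl group and is double-bonded to C7, which carries a hydrogen. C7 is singly bonded to C5, which bears a methyl group and is double-bonded to the imine nitrogen N2. In both reactions N2-C3 forms and O1-C3 breaks. In the same step C5-C7 rises to a double bond, C6-O1 rises to a double bond, N2-C5 drops to a single bond and C7-C6 drops to a single bond. The group that varies stands directly on N2, an atom that gains a bond. The ethyl group is attached through its methylene carbon. The 2-furyl group is attached through the ring carbon next to the oxygen of a five-membered ring of four carbons and one oxygen. Each product is a tertiary amide: N2 bears the acetyl group, C5 and the varied group, and the chain ends in the ketone formed by C6 and O1.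

The level and the medium stay the same throughout: B3LYP-D3(BJ)/def2-SVP, in the gas phase; a gap is called only where it is larger than 1.0 kcal/mol; the two barriers have one kind of zero: the reactant at its lowest located minimum; both kinds of energy rest on the geometries computed at B3LYP-D3(BJ)/def2-SVP, and the harmonic frequencies are computed there too; the free energies are for 298.15 K, each molecule taken as an ideal gas at 1 atm.

In electronic energy the barrier is 5.4 kcal/mol for the ethyl member and 10.4 kcal/mol for the 2-furyl member; the gap is 5.0 kcal/mol, and the lower barrier is the ethyl member's.

The ethyl member comes to a barrier of 8.2 kcal/mol in free energy, the 2-furyl member to one of 11.5 kcal/mol; the gap is 3.3 kcal/mol, and the lower barrier is the ethyl member's.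

The barriers move by +2.8 kcal/mol for the ethyl member and by +1.1 kcal/mol for the 2-furyl member between electronic energy and free energy; the gap between the two, counted as the 2-furyl member's barrier less the ethyl member's, changes from +5.0 kcal/mol to +3.3 kcal/mol, by 1.7 kcal/mol.

For the 171 pairs counted in this class, which 150 reactions make up, the median size of a barrier's move is 2.2 kcal/mol, that of a gap's move 0.4 kcal/mol; 1.0 kcal/mol or less holds for eight of ten gaps; of the 104 pairs whose gap is called in electronic energy, the order is kept in free energy by 93, turned round by none and too close to call for 11; the count holds this pair too.

As for a further pair of this class, carry the gap over from electronic energy to free energy unchanged and allow 1.0 kcal/mol, which covers eight cases of ten; a single barrier is another matter: its median move, 2.2 kcal/mol, is at least twice the gap's, 0.4 kcal/mol; these numbers are on the change of the kind of energy alone, not on how true the harmonic treatment is.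

Here the gap moves by 1.7 kcal/mol and so lies beyond the 1.0 kcal/mol that eight of ten keep; the pair's order holds: the ethyl member has the lower barrier in electronic energy and in free energy.

How often such an estimate holds was counted on some computed cases of the class; for further cases it may hold less often.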